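The forecaster could see the structures and the bonds that change; it could see no number of the calculation. You start from the same place, so look at the step as drawn: `COc1ccc2c(c1)CCN(C(=O)Cc1c[c:7]([O-:9])no1)[C@H]2C(=O)Nc1ccc(C(C)(C)C)c(F)c1.[CH3:1][Br:2]>>COc1ccc2c(c1)CCN(C(=O)Cc1c[c:7]([O:9][CH3:1])no1)[C@H]2C(=O)Nc1ccc(C(C)(C)C)c(F)c1.[Br-:2]`. As drawn, the step is an SN2 attack on an alkyl halide by an aryloxide. What can you read off? O9 sits on C7, a carbon of a five-membered ring that also holds a ring nitrogen and a ring oxygen, and O9 bears the negative charge. C1 is the methyl carbon, bonded to Br2. O9-C1 forms and C1-Br2 breaks. OrbMol v2, a neural network potential, gave the numbers.

What would you reason from there? The forecaster reasoned that the barrier would depend mainly on the nucleophile. It reasoned that the charge of this anion was shared between O9 and the ring nitrogen. The forecaster thought that the large substrate could fold and solvate O9 internally, and that this stabilization would be partly given up as O9 turned toward C1. The forecaster expected a real central barrier, of the kind a carboxylate would meet with bromomethane.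

And the geometry? Bromide should be less basic than the substrate anion, and a strong carbon-oxygen bond should form. The forecaster concluded that the step would release energy and that the transition state would be moderately early to central. The forecaster expected C1-Br2 to be clearly stretched there and O9-C1 to be clearly longer than a finished ether bond.

Now turn to the calculation. Barriers start at the complex of the two partners and are given as gas-phase electronic energy, unless said otherwise.

How high is the barrier? The calculation finds a barrier that comes to 15.4 kcal/mol. Only one starting conformer was followed. The blind forecast of 14.0 kcal/mol for the barrier turned out 1.4 kcal/mol too low, which counts as a hit.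

Next come the structures, and you begin with the outer pictures. There you have C1-Br2 at 1.97 Å at the reactant end of the path and O9-C1 at 1.44 Å at the product end of the path. Wiberg bond orders and charges come from GFN2-xTB. What does the saddle point look like in those terms? You find an O9-C1 bond order of 0.34 at the transition state, beside a C1-Br2 bond order of 0.57 and a C7-O9 bond order of 1.34.

And the distances in that same picture? The optimised structure has O9-C1 at 2.02 Å. The forecast of 2.00 Å for O9-C1 turned out 0.02 Å too short, which counts as a hit. For the breaking bond, you read C1-Br2 at 2.38 Å. The forecast of 2.32 Å for C1-Br2 turned out 0.06 Å too short, which counts as a hit. The potential mimics ωB97M-V/def2-TZVPD.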